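The reaction as drawn is `COC(=O)[c:7]1c(=O)o[cH:2][cH:4][cH:6]1.O=[N+]([O-])[CH:1]=[CH2:3]>>COC(=O)[C@:7]12C(=O)O[C@H:2]([CH:4]=[CH:6]1)[C@@H:1]([N+](=O)[O-])[CH2:3]2`.

Which groups sit on the reacting atoms? In the six-membered ring of `COC(=O)[c:7]1[cH:6][cH:4][cH:2]oc1=O`, C7 carries the methyl ester group and is bonded to the lactone carbonyl carbon. C2, at the other end of the reacting stretch, carries one hydrogen and is bonded to the ring oxygen. In `[CH2:3]=[CH:1][N+](=O)[O-]`, C1 carries the nitro group and one hydrogen, and C3 is a methylene end.

As drawn, from left to right, this step is a Diels-Alder reaction of a 2-pyrone with an alkene.

Which atoms join? Two bonds form: C7-C3 closes between the ester-bearing ring carbon and the methylene end, and C2-C1 closes between the oxygen-bearing ring carbon and the nitro-bearing carbon.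

What becomes of the double bonds as drawn? Between C7 and C2 the ring holds C6 and C4. C7-C6 drops to a single bond, and so does C4-C2, while C6-C4 rises to a double bond. C3-C1 drops to a single bond.

What is new in the product? C7 and C2 are now bridgeheads, joined by three two-atom bridges: the lactone unit, C6-C4, and C3-C1. C7 bears the ester group and no hydrogen, C2 bears its hydrogen and the ring oxygen, C1 bears the nitro group, and C3 is a ring methylene.

B3LYP-D3(BJ)/def2-SVP, gas phase, for energies, geometries and harmonic frequencies alike; in this class two molecules meet at the saddle point, and both barriers count from the separated molecules.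

At absolute zero the vibrations still hold energy, the zero-point energy; its change up to the saddle point corrects the electronic barrier.

This step has an electronic barrier of 13.2 kcal/mol; with zero-point energy it stands at 14.7 kcal/mol: a correction of +1.5 kcal/mol.

180 steps counted for the class: a median correction of +1.5 kcal/mol, four in five between +1.3 kcal/mol and +1.7 kcal/mol; this step's correction lies inside that range.

On a further step of the class add 1.5 kcal/mol to the electronic barrier and keep a margin of 0.2 kcal/mol: that held in at least four of five counted steps.

On this step the rule predicts 14.7 kcal/mol, the calculation finds 14.7 kcal/mol, 0.0 kcal/mol away, inside the margin.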